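How high is the barrier when a hydride on iron meets a ketone that carries a pyridine ring? The step is this one: `Cc1cccc([C@H](O)[C:1](c2cccc(C)n2)=[O:7])n1.[FeH2:4]<-1<-2(<-[C-]#[O+])<-[P:5](C(C)C)(CC[NH:8]2CC[P:2]1(C(C)C)C(C)C)C(C)C>>Cc1cccc([C@H](O)[C@@H:1](c2cccc(C)n2)[O-:7])n1.[FeH+:4]<-1<-2(<-[P:2](C(C)C)(C(C)C)CC[NH:8]2CC[P:5]1(C(C)C)C(C)C)<-[C-]#[O+]`. The drawing shows a hydride transfer from iron to a carbonyl carbon, which gives an ion pair. In the drawing C1-H4a forms, and Fe4-H4a breaks. The ligands of Fe4 at the start include carbon monoxide and an amine pincer with two diisopropylphosphino arms, and H4a and H4b are the two hydrides on the same metal. The ketone carbon C1 holds O7, a methylpyridine ring and a carbon bearing a hydroxyl group. The two molecules make up a single complex at the start. The energies and geometries were produced by the neural network potential OrbMol v2. All three points were computed with paired spins, as a singlet.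

The forecaster had the drawing, the kind of step, the method and a note on the starting form, and no number. The forecaster began at the metal, where H4b stood opposite H4a and pushed on it strongly, leaving the Fe4-H4a bond long for its type and very hydridic. It judged that the two phosphine arms and the amine added electron density, and that the single carbon monoxide took back only part of it. C1 looked like a strong acceptor, with an electron-poor pyridine ring on one side and a carbon bearing a hydroxyl group on the other, and the methyl group on the ring seemed to cost little in an outer-sphere transfer. H8 probably held O7 already, and that contact was expected to tighten as charge built on O7, perhaps with help from the hydroxyl group or a ring nitrogen, which pointed to a low barrier. The forecaster reasoned that charge separation in the gas phase normally costs energy, but that a tightly held ion pair, a firmer hold of Fe4 on H4b with the opposite site empty, and the new carbon-hydrogen bond in place of the carbonyl pi bond suggested an end almost level with the start, slightly uphill. With so strong a donor and acceptor, the saddle point was judged early to middling, with C1-H4a still long and Fe4-H4a stretched only modestly.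

At the transition state C1-H4a stands at 1.72 Å, and Fe4-H4a is 1.66 Å at the saddle. At the saddle point O7···H8 is 2.13 Å, and N8-H8 is 1.02 Å in the transition structure. O7-C1 is 1.23 Å at the saddle point, and at the saddle point Fe4-H4b measures 1.54 Å. Fe4-N8 is 2.08 Å in the transition state, and Fe4-P5 measures 2.19 Å at the transition state. Fe4-P2 stands at 2.22 Å in the transition state. Bond lengths at the start and the end are left out, as too few were checked. OrbMol v2 imitates ωB97M-V/def2-TZVPD; a small network trained at this level on similar steps corrected the electronic energies. Electronic energies include no zero-point energy, while a hydrogen moves in this step. Counting starts at the first minimum, in gas-phase electronic energy. The path makes a climb of 6.8 kcal/mol to the saddle point. The barrier is counted from a single conformer and arrangement of the partners, and a lower one is not ruled out. The end lies 2.7 kcal/mol below the start, which leaves a barrier of 9.5 kcal/mol for the way back. At the end H8 is still on N8 and holds O7, and the two ions lie together as a pair. At the end H4a still bridges to Fe4, although the drawing gives no bond. Just this step of the cycle was calculated. On the barrier the forecaster said 8.0 kcal/mol, which is 1.2 kcal/mol too high, and on end minus start the forecaster offered 2.0 kcal/mol, which is 4.7 kcal/mol too high. For C1-H4a in the transition structure the guess, 1.72 Å, equals what was computed, and the forecast of 1.63 Å for Fe4-H4a in the transition state came out 0.03 Å too short.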